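`CC(=O)O[C:5]1=[CH:2][CH2:6]N(C)[CH2:1]1`

You have one bond to make, H6-H1, and two to break, H6-C6 and C1-H1; find them in this reaction: `CC(=O)O[C:5]1=[CH:2][CH2:6]N(C)[CH2:1]1>>CC(=O)O[c:5]1[cH:2][cH:6]n(C)[cH:1]1.[H][H]`. The step drawn here, read from left to right, is a loss of dihydrogen from a five-membered ring (a 1,4-elimination across the ring). What is the reactant? You have a ring of five atoms: C1, C5, C2, C6 and a nitrogen, which carries a methyl group and joins C1 to C6. Where is the double bond? As drawn, it lies between C5 and C2. C5 bears an acetoxy group through its ester oxygen, and C2 bears one hydrogen. What do the reacting carbons carry? C6 and C1 are both methylene carbons, one on each side of the ring nitrogen; H6 sits on C6 and H1 sits on C1. And what is new in the product? C6-C2 rises to a double bond, C5-C1 rises to a double bond, and C2-C5 drops to a single bond. You now have a pyrrole ring in which C6 and C1 bear one hydrogen each, and the second product is dihydrogen. Both barriers are electronic energies in the gas phase, counted from the reactant at its lowest located minimum, on geometries from B3LYP-D3(BJ)/def2-SVP. From M06-2X/def2-TZVP to ωB97M-V/def2-TZVP this step's barrier goes from 50.9 kcal/mol to 50.0 kcal/mol: by -0.9 kcal/mol. In its class the 266 steps computed alike have a median move of -1.1 kcal/mol; eight of ten moves range from -1.7 kcal/mol to -0.9 kcal/mol: this step lies at the upper edge of that span. Take what M06-2X/def2-TZVP gives for the barrier of a next step computed alike, add the class's median, and the result estimates the ωB97M-V/def2-TZVP barrier within an allowance of 0.6 kcal/mol: in the class itself that held for eight of ten or more of the steps. This step's own barriers, 50.9 kcal/mol at M06-2X/def2-TZVP and 50.0 kcal/mol at ωB97M-V/def2-TZVP, differ by 0.9 kcal/mol; the sum with the median, 49.8 kcal/mol, is 0.2 kcal/mol off, within the allowance. This step is one of the 266 steps counted.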